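The bonds to make and break come straight off the drawing, `C[CH2:9][OH:6].N#Cc1ccc([C:7](C(F)F)=[O:8])cc1>>C[CH:9]=[O:6].N#Cc1ccc([C@H:7](C(F)F)[OH:8])cc1`: H9-C7 and H6-O8 form, H9-C9 and O6-H6 break. So H9 leaves C9 of the alcohol and ends up on C7, the ketone carbon that carries the difluoromethyl group and the cyanophenyl ring, and H6 leaves O6 and ends up on O8. C9-O6 rises to a double bond and C7-O8 drops to a single bond. The alcohol comes out as an aldehyde and the ketone as an alcohol.

As drawn, from left to right, this step is an uncatalysed transfer of two hydrogens from an alcohol to a carbonyl group.

Anyone planning around this step has plain questions. How high is the barrier to get both hydrogens across, how much does the swap give back, and how far do those numbers differ from one level of theory to the next? The saddle point and the minima on both sides were optimised at B3LYP-D3(BJ)/def2-SVP in gas phase, and every other level here is a single point on those same structures. Energies are given in electronic energy at B3LYP-D3(BJ)/def2-SVP in the gas phase and a barrier is counted from the separated molecules, unless something else is named.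

On the structures as optimised, the calculation gives a 17.3 kcal/mol barrier at B3LYP-D3(BJ)/def2-SVP in the gas phase, in electronic energy, above the separated molecules. For the two sides of the equation, the balance is a -2.8 kcal/mol reaction energy at B3LYP-D3(BJ)/def2-SVP in the gas phase, in electronic energy, between the separate, relaxed molecules of the two sides. Those are the reference values for everything that comes next.

Now the same structures go through three other levels. Begin with B3LYP/6-31G(d), the level whose name opens with the same letters as the geometry's own. Its answer for the climb is a 27.4 kcal/mol barrier at B3LYP/6-31G(d)//B3LYP-D3(BJ)/def2-SVP in the gas phase, in electronic energy, above the separated molecules. The two sides of the equation come to a -1.1 kcal/mol reaction energy at B3LYP/6-31G(d)//B3LYP-D3(BJ)/def2-SVP in the gas phase, in electronic energy, between the separate, relaxed molecules of the two sides. With B3LYP-D3(BJ)/def2-SVP as the reference, B3LYP/6-31G(d)//B3LYP-D3(BJ)/def2-SVP gives a barrier, counted from the separated molecules, that is 10.1 kcal/mol higher, in electronic energy in the gas phase.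

The remaining two levels carry the same name in front and differ in the basis set behind it. Take ωB97X-D/6-311+G(d,p) next. There the step costs a 25.2 kcal/mol barrier at ωB97X-D/6-311+G(d,p)//B3LYP-D3(BJ)/def2-SVP in the gas phase, in electronic energy, above the separated molecules. Its two sides come to a -3.5 kcal/mol reaction energy at ωB97X-D/6-311+G(d,p)//B3LYP-D3(BJ)/def2-SVP in the gas phase, in electronic energy, between the separate, relaxed molecules of the two sides. With B3LYP-D3(BJ)/def2-SVP as the reference, ωB97X-D/6-311+G(d,p)//B3LYP-D3(BJ)/def2-SVP gives a barrier, counted from the separated molecules, that is 7.9 kcal/mol higher, in electronic energy in the gas phase.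

The last of the three levels puts the climb at a 25.5 kcal/mol barrier at ωB97X-D/def2-TZVP//B3LYP-D3(BJ)/def2-SVP in the gas phase, in electronic energy, above the separated molecules. The two sides stand at a -3.4 kcal/mol reaction energy at ωB97X-D/def2-TZVP//B3LYP-D3(BJ)/def2-SVP in the gas phase, in electronic energy, between the separate, relaxed molecules of the two sides. With B3LYP-D3(BJ)/def2-SVP as the reference, ωB97X-D/def2-TZVP//B3LYP-D3(BJ)/def2-SVP gives a barrier, counted from the separated molecules, that is 8.2 kcal/mol higher, in electronic energy in the gas phase.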